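In `C[C:9]#[N+:1][O-:7].C[C:4]1=[CH:3]C1>>C[C:9]1=[N:1][O:7][C@@:4]2(C)C[C@@H:3]12`, which bonds change, and how does the barrier of this step stand among steps of its kind?

Two bonds have to be made, C9-C3 and O7-C4, and two drawn multiple bonds have to give way: C9-N1 drops to a double bond and C3-C4 drops to a single bond. The step drawn here, read from left to right, is a 1,3-dipolar cycloaddition of a nitrile oxide to an alkene.

Take the nitrile oxide, `C[C:9]#[N+:1][O-:7]`, which is acetonitrile oxide. Its reacting atoms run in a chain. C9 carries a methyl group and is triply bonded to N1, N1 carries the formal positive charge and is singly bonded to O7, and O7 carries the formal negative charge.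

The alkene, `C[C:4]1=[CH:3]C1`, is a cyclopropene with one methyl group. Its double bond C3-C4 lies inside a three-membered ring, whose third atom is a methylene carbon. C4 carries the methyl group and C3 carries a hydrogen, and this gives the double bond two different ends. The carbon end of the nitrile oxide, C9, joins the hydrogen-bearing C3, and the oxygen end, O7, joins the methyl-bearing C4. At the saddle point, C9, N1, O7, C4 and C3 make up a ring of five reacting atoms.

The product, `C[C:9]1=[N:1][O:7][C@@:4]2(C)C[C@@H:3]12`, has a new five-membered ring, closed by C9-C3 and O7-C4. This ring shares the C3-C4 edge with the three-membered ring, giving a fused bicycle. C4 now bears O7 beside its methyl group, C3 now bears C9 beside its hydrogen, and the drawing fixes the configuration at both of these carbons.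

Counted from the separated molecules: electronic energies, gas phase, geometries from B3LYP-D3(BJ)/def2-SVP throughout. At B3LYP/def2-SVP this step's barrier is 12.4 kcal/mol, at B3LYP-D3(BJ)/def2-SVP 6.8 kcal/mol: a move by -5.6 kcal/mol. Its class, 1,453 steps computed alike, has a median of -7.7 kcal/mol for that change, with eight of ten from -9.1 kcal/mol to -6.3 kcal/mol: this step lies over the upper end of that span. For a next step of this class computed alike: add the class's median to the barrier at B3LYP/def2-SVP and allow for 1.4 kcal/mol: so near the sum came to the barrier at B3LYP-D3(BJ)/def2-SVP in eight of ten or more of these steps. For this step the sum is 4.7 kcal/mol and the barrier at B3LYP-D3(BJ)/def2-SVP 6.8 kcal/mol: 2.1 kcal/mol apart, outside the allowance.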